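What the forecaster could see were the structures of the two partners and of the product, the bonds that change, the level, the medium and what was asked. What it could not see was any number of the calculation, whether an energy, a length or a charge. The step is `O=C1CC[N+:4](=[CH2:9])[N-:6]1.c1cncc([C:1]#[CH:7])c1>>O=C1CC[N:4]2[CH2:9][CH:7]=[C:1](c3cccnc3)[N:6]12`. The step drawn here, read from left to right, is a 1,3-dipolar cycloaddition of an azomethine imine to an alkyne. Partner A is `[CH2:9]=[N+:4]1CCC(=O)[N-:6]1`, which bears N4, N6 and C9, and partner B is `[CH:7]#[C:1]c1cccnc1`, which bears C1 and C7.

The drawing can be read directly. In partner A, a ring of five atoms holds N4 and N6 side by side. N4 carries the formal positive charge and a double bond to the exocyclic carbon C9. N6 carries the formal negative charge and is bonded to the ring carbonyl carbon. In partner B, C1 and C7 are joined by a triple bond, with the pyridyl ring on C1 and hydrogen on C7. C9-C7 forms, N6-C1 forms, and a second ring of five atoms closes onto the first. In the product, C9-N4 drops to a single bond and C7-C1 is drawn as a double bond.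

The forecaster reasoned that the pyridyl ring would polarise the alkyne. It expected the highest occupied orbital of the alkyne to have its larger coefficient on C7. It judged C9 to be the electrophilic end of the dipole. The strongest early interaction would therefore lie between C7 and C9. The forecaster thought that delocalisation into the neighbouring carbonyl would leave N6 only a modest nucleophile. It expected the C9-C7 contact to be the shorter of the two at the transition state.

On the height of the barrier, the forecaster weighed two opposing points. It reasoned that the stiff pi system of an alkyne should make it a poorer dipolarophile than a matched alkene. It also reasoned that an azomethine imine should be a quite reactive dipole, and that the cyclic constraint should preorganise its geometry. The forecaster argued that ring formation from a high-energy dipole should be strongly exothermic. It expected this to push the transition state toward the reactant side, with both forming bonds still long. The forecaster concluded that the transition state would be early. It also guessed a length for each forming bond and a barrier above the complex in the gas phase.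

These items can now be taken up on the computed path. Along the path the bonds change in one stage. The saddle point has a single imaginary frequency of 372i cm-1. Of the stretching of the two forming bonds in the imaginary mode, C9-C7 makes up 85%. The finished ring has C9-C7 at 1.51 Å at the product end of the path and N6-C1 at 1.41 Å. The optimised saddle point has C9-C7 at 2.11 Å at the transition state. The forecast of 2.20 Å for C9-C7 came out 0.09 Å too long, which counts as a hit. The second contact in that structure is N6-C1 at 2.52 Å. The forecast of 2.50 Å for N6-C1 came out 0.02 Å too short, which counts as a hit.

Lengths are one measure of progress, and bond orders are another. The charges are IAO charges and the bond orders are of Wiberg's kind, in the IAO basis, at B3LYP-D3(BJ)/def2-SVP. The bond order of C9-C7 at the transition state, 0.37, is larger than that of N6-C1, 0.17. The two bonds inherited from the partners appear as C9-N4 with a bond order of 1.38 at the transition state and C7-C1 with a bond order of 2.46. C9-C7 stands at 36% of its change in bond order, and N6-C1 stands at 16% of its change in bond order. On average the two forming bonds stand at 26% of their change in bond order. The blind forecast that the transition state would be early holds: this is an early transition state.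

The energies remain. From here on, unless something else is named, an energy here is an electronic energy at ωB97M-V/def2-TZVP on geometries from B3LYP-D3(BJ)/def2-SVP in the gas phase and a barrier is counted from the complex of the two partners. Of the frontier orbitals, the gap from the HOMO of partner A to the LUMO of partner B at B3LYP-D3(BJ)/def2-SVP, 4.8 eV, is smaller than the gap from the HOMO of partner B to the LUMO of partner A at B3LYP-D3(BJ)/def2-SVP, 5.2 eV. At the saddle point, the electronic distortion energy of partner A at B3LYP-D3(BJ)/def2-SVP in the gas phase, 10.6 kcal/mol, is larger than that of partner B, 9.1 kcal/mol. Against these costs stands an electronic interaction energy of -17.4 kcal/mol between the two distorted partners at the transition state at B3LYP-D3(BJ)/def2-SVP in the gas phase. The two ends of the path are separated by a reaction energy of -49.9 kcal/mol at ωB97M-V/def2-TZVP//B3LYP-D3(BJ)/def2-SVP in the gas phase, in electronic energy, between the minima at the two ends of the path. The path also carries a barrier of 2.4 kcal/mol at B3LYP-D3(BJ)/def2-SVP in the gas phase, in electronic energy, above the separated molecules. The climb in question comes out as a barrier of 16.9 kcal/mol at ωB97M-V/def2-TZVP//B3LYP-D3(BJ)/def2-SVP in the gas phase, in electronic energy, above the complex of the two partners. The blind forecast of 18.0 kcal/mol for the barrier in electronic energy above the complex of the two partners at ωB97M-V/def2-TZVP//B3LYP-D3(BJ)/def2-SVP in the gas phase came out 1.1 kcal/mol too high, which counts as a hit.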